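The trimethylsilyl member: `CO[C:7]1=[C:3]([Si](C)(C)C)[CH2:2][S:5](=O)(=O)[CH2:9]1>>CO[C:7]([C:3]([Si](C)(C)C)=[CH2:2])=[CH2:9].O=[S:5]=O`. The isopropoxy member: `CO[C:7]1=[C:3](OC(C)C)[CH2:2][S:5](=O)(=O)[CH2:9]1>>CO[C:7]([C:3](OC(C)C)=[CH2:2])=[CH2:9].O=[S:5]=O`. The pair shown is made of two reactions of a single class: each time, from left to right as drawn, a cheletropic loss of sulfur dioxide from a 3-sulfolene to a diene.

Same in both: a five-membered ring with one sulfur in it, two oxygens on that sulfur, a methoxy group on a ring carbon and one ring double bond. Left-hand side, one molecule; right-hand side, two: an open-chain diene and sulfur dioxide. Going round the ring from sulfur, the atoms are S5, C2, C3, C7, C9. On the left, C3 and C7 share the double bond, C7 holds the methoxy group, and C2 and C9 are the methylene carbons bonded to S5. C2-S5 and C9-S5 both break, and on the right S5 stands with its two oxygens as sulfur dioxide. C2-C3 rises to a double bond. C7-C9 rises to a double bond. C3-C7 drops to a single bond, so the diene chain runs C2, C3, C7, C9, with methylene ends at C2 and C9.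

The one changed group: trimethylsilyl, bonded through silicon, in the trimethylsilyl member; isopropoxy, bonded through oxygen, in the isopropoxy member. On both sides it sits directly on C3, an atom whose bonds change. On the left, C2 stands between C3 and S5. On the right, C3 is an inner diene carbon, bonded to C2 and C7.

Which member has the lower, that is the more negative, reaction energy is said only for differences above 1.0 kcal/mol; either member's reaction energy is a difference between the separate, relaxed molecules of the two sides: right-hand side less left-hand side; structures are not part of the comparison: reactants and products are those of B3LYP-D3(BJ)/def2-SVP, and so are the harmonic frequencies; the reaction energies compared come from the single level B3LYP-D3(BJ)/def2-SVP, for the gas phase; in the free energies the temperature is 298.15 K and each molecule is an ideal gas at 1 atm; two product molecules have more free motion than the one reactant had, and only the free energy counts that gain of entropy. The reaction energies in electronic energy are 8.3 kcal/mol (the trimethylsilyl member) and 2.4 kcal/mol (the isopropoxy member): the isopropoxy member is lower in reaction energy by 5.9 kcal/mol. In free energy the trimethylsilyl member shows a reaction energy of -7.4 kcal/mol, the isopropoxy member one of -13.8 kcal/mol; the difference comes to 6.4 kcal/mol, and the lower value belongs to the isopropoxy member. The isopropoxy member's reaction energy less the trimethylsilyl member's equals the energy of an exchange on paper, in which the isopropoxy member's reaction runs forwards and the trimethylsilyl member's backwards. From electronic energy to free energy, -15.7 kcal/mol is the shift of the trimethylsilyl member's reaction energy and -16.2 kcal/mol that of the isopropoxy member's: the difference goes from -5.9 kcal/mol to -6.4 kcal/mol, a change of 0.5 kcal/mol. The count for this class covers 406 pairs built from 286 reactions: this change of the kind of energy shifts a reaction energy by 16.4 kcal/mol and the difference within a pair by 0.5 kcal/mol, median sizes; in eight pairs out of ten the difference changes by at most 1.0 kcal/mol; ranking is possible in electronic energy for 299 pairs: in free energy the ranking comes out the same in 274, opposite in none, too close to call in 25; this pair was itself counted for the class. For one more pair from the class, carry the difference in electronic energy over unchanged; eight times out of ten the difference in free energy lies within 1.0 kcal/mol of that; the ranking is kept in 274 of 299 ranked pairs; for a single reaction energy the median shift is 16.4 kcal/mol: at least twice a difference's 0.5 kcal/mol; the counts compare one setting with the other and give no verdict on the harmonic treatment. This pair: a change of 0.5 kcal/mol in the difference, within the 1.0 kcal/mol that covers eight pairs in ten; in electronic energy as in free energy, the lower reaction energy belongs to the isopropoxy member.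

How often such an estimate holds was counted on some computed cases of the class; for further cases it may hold less often.

With the geometries unchanged, a better level, ωB97M-V/def2-TZVP, gives electronic reaction energies of +17.2 kcal/mol for the trimethylsilyl member and +11.2 kcal/mol for the isopropoxy member.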